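Begin with what the forecaster could see, and what not. It had the two drawn molecules, the list of bonds that change, and the method and medium to be used. It had no energy, no length and no bond order from the calculation. You are in the same position for the next few minutes, so look at the drawing with me: `O[O-:1].C#C[CH2:2][Br:7]>>C#C[CH2:2][O:1]O.[Br-:7]`.

What is on the page? One molecule is an anion of two oxygen atoms, with the formal negative charge on O1 and a hydrogen on the other oxygen. The other is a chain of three carbon atoms. A triple bond sits at one end, and C2 at the other end carries two hydrogens and Br7. To keep the names straight, partner A is `[O-:1]O`, which bears O1, and partner B is `C#C[CH2:2][Br:7]`, which bears C2 and Br7. On the product side O1 is attached to C2 and the bromine has left as an anion. Hence O1-C2 forms and C2-Br7 breaks, and nothing else on the drawing changes.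

How did the forecaster get from there to a barrier? The forecaster reasoned that the lone pairs on the neighbouring oxygen should make the attacking pair on O1 unusually reactive. It thought that an open primary carbon should be easy to reach. It expected the triple bond next door to spread the charge that would build up on C2, and it expected this to ease the substitution. It judged the bromine to be a good leaving group. Against all that, the forecaster argued that a polar medium would stabilise the compact charge of the free anion more than the spread charge of the transition state, so that the barrier should stay clear of zero.

And the geometry? The forecaster assumed that the oxygen-carbon distance would take a value typical of substitutions of this kind, and that the carbon-bromine bond would be stretched well beyond its resting length. On the look of the transition state, the forecaster reasoned that the release of energy should pull the saddle point toward the reactant side. It thought that a strong nucleophile and the need to stretch the bond to bromine would offset this pull (a mistake as to the nucleophile, since a stronger one as a rule favours an earlier saddle point), and it concluded that the transition state would be central.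

Now turn to the optimised structures, geometry before energy. Where do the two axial atoms stand at the saddle point? For the incoming oxygen, the optimised saddle point has O1-C2 measuring 2.36 Å at the transition state. On this distance, the forecast of 2.05 Å for O1-C2 came out 0.31 Å too short. To see the whole journey of this contact, note that it ends as O1-C2 measuring 1.43 Å at the product end of the path. The bond to bromine begins as C2-Br7 measuring 2.01 Å at the reactant end of the path, and the saddle point shows C2-Br7 measuring 2.27 Å at the transition state. The forecast of 2.45 Å for C2-Br7 came out 0.18 Å too long.

How far have the bonds themselves come? You need a yardstick for that: the bond orders are of Wiberg's kind, in the IAO basis, at B3LYP-D3(BJ)/ma-def2-SVP (with p functions on hydrogen). By that yardstick, O1-C2 stands at 16% of its change in bond order at the transition state, and C2-Br7 stands at 33% of its change in bond order. Over the pair, on average the two forming and breaking bonds stand at 24% of their change in bond order. Regarding the place of the saddle point on the path, the blind forecast that the transition state would be central does not hold: the saddle point is early.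

What does each molecule pay to reach this shape? Here energies enter, and their convention has to be fixed: energies are given in enthalpy at M06-2X/def2-TZVP//B3LYP-D3(BJ)/ma-def2-SVP (with p functions on hydrogen) in a conductor-like polarizable continuum model of acetonitrile, unless something else is named, and a barrier is counted from the separated molecules; the geometries were optimised in that medium too. In the split into distortion and interaction, the 0.3 kcal/mol of electronic energy to distort partner A, the 6.9 kcal/mol of electronic energy to distort partner B and the electronic interaction energy of -7.2 kcal/mol between them add up to the barrier of 0.0 kcal/mol in electronic energy above the separated molecules at B3LYP-D3(BJ)/ma-def2-SVP (with p functions on hydrogen) in a conductor-like polarizable continuum model of acetonitrile.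

What does the whole reaction release? From one side of the equation to the other, the computed balance is a reaction energy of -49.1 kcal/mol in enthalpy between the separate, relaxed molecules of the two sides at M06-2X/def2-TZVP//B3LYP-D3(BJ)/ma-def2-SVP (with p functions on hydrogen) in a conductor-like polarizable continuum model of acetonitrile.

That leaves the quantity you have been waiting for. How high is the climb from the free anion and the free bromide to the saddle point? The calculation finds a 2.1 kcal/mol barrier in enthalpy above the separated molecules at M06-2X/def2-TZVP//B3LYP-D3(BJ)/ma-def2-SVP (with p functions on hydrogen) in a conductor-like polarizable continuum model of acetonitrile. As to this height, the blind forecast of 12.0 kcal/mol for the barrier in enthalpy above the separated molecules at M06-2X/def2-TZVP//B3LYP-D3(BJ)/ma-def2-SVP (with p functions on hydrogen) in a conductor-like polarizable continuum model of acetonitrile came out 9.9 kcal/mol too high.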